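Which bonds have to be made, and which have to give way, in `O=[C:4]=[CH:1]Cl.CCC[CH:8]=[O:2]>>CCC[C@@H:8]1[C@@H:1](Cl)[C:4](=O)[O:2]1`? The step drawn here, read from left to right, is a [2+2] cycloaddition of a ketene with a carbonyl compound to a beta-lactone.

Two bonds form: C1-C8 and C4-O2. Two others, C1-C4 and C8-O2, each drop to a single bond. The first of these is the carbon-carbon double bond of the ketene, the second the carbon-oxygen double bond of the aldehyde. Every atom of the two molecules reappears in the product, and nothing is lost.

What are the two partners? One is chloroketene, with C1 and C4 as its two carbons. What does C4 carry? A double bond to C1, a double bond to an oxygen atom, and nothing else. And C1? The double bond to C4, one chlorine and one hydrogen. The other partner is butanal, an unbranched aldehyde. Its carbonyl carbon, C8, carries O2 by a double bond, one hydrogen and a propyl chain of three carbons. O2 carries nothing but C8.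

Which atom joins which? Read the labels: C1, the carbon with the chlorine, joins the aldehyde carbon C8, and C4, the central carbon of the ketene, joins the aldehyde oxygen O2.

What is new in the product? A four-membered ring of C1, C4, O2 and C8. C4 is now a ring carbonyl carbon with its oxygen atom outside the ring. C1 bears chlorine and hydrogen, C8 the propyl chain and hydrogen, and both are drawn with a defined configuration.

Gas phase, electronic energies, barriers from the separated molecules; the geometries come from B3LYP-D3(BJ)/def2-SVP. This step's barrier reads 12.9 kcal/mol at B3LYP-D3(BJ)/def2-SVP and 14.8 kcal/mol at B3LYP-D3(BJ)/def2-TZVP, a move by +1.9 kcal/mol. Its class, 357 steps computed alike, has a median of +3.0 kcal/mol for that change, with eight of ten from +2.2 kcal/mol to +4.1 kcal/mol: this step lies under the lower end of that span. Add the class's median to a barrier at B3LYP-D3(BJ)/def2-SVP: in eight of ten or more of these steps the sum lay within 1.1 kcal/mol of the barrier at B3LYP-D3(BJ)/def2-TZVP; on a next step of the class allow for as much. For this step the sum is 15.9 kcal/mol and the barrier at B3LYP-D3(BJ)/def2-TZVP 14.8 kcal/mol: 1.1 kcal/mol apart, within the allowance.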